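`CC1N[C:4](C)(N)[C:8]1=O.[H][H]`

Four bonds change in this step: C4-Ha forms, C8-Hb forms, Ha-Hb breaks and C4-C8 breaks. The reaction is `CC1N[C:4](C)(N)[C:8]1=O.[H][H]>>CC(N[CH:4](C)N)[CH:8]=O`. In the reactant `CC1N[C:4](C)(N)[C:8]1=O`, C4 and C8 are neighbours in a ring of four atoms made up of three carbons and one nitrogen. C4 carries a methyl group and an amino group, and C8 is the carbonyl carbon. The partner is the hydrogen molecule `[H][H]`. Each of its atoms ends up on one of the two ring carbons, so the small ring is opened and the product `C[CH:4](N)NC(C)[CH:8]=O` is an open chain. In that chain C8 has become the carbon of an aldehyde group, while C4 bears Ha next to its methyl group, its amino group and the chain nitrogen. At the saddle point the reacting atoms C4, Ha, Hb and C8 form a ring of four atoms. All stationary points were optimised at B3LYP-D3(BJ)/def2-SVP in the gas phase, and the other levels are single points on these structures. How high is the energy cost of splitting a hydrogen molecule across a carbon-carbon single bond in this way? How far does the answer depend on the level at which it is evaluated? A convention is needed before any energy is named: barriers are counted from the separated molecules; unless something else is named they are given in electronic energy, in the gas phase, at B3LYP-D3(BJ)/def2-SVP. For the geometry's own level the calculation gives a barrier of 57.9 kcal/mol in electronic energy above the separated molecules at B3LYP-D3(BJ)/def2-SVP in the gas phase. Leaving out the dispersion correction on the same structures yields a barrier of 60.4 kcal/mol in electronic energy above the separated molecules at B3LYP/def2-SVP//B3LYP-D3(BJ)/def2-SVP in the gas phase. The part played by that correction is a separate entry: at B3LYP-D3(BJ)/def2-SVP, in electronic energy, the D3(BJ) dispersion term lowers the barrier, counted from the separated molecules, by 2.5 kcal/mol. The remaining level differs in both functional and basis set, and here the single points lead to a barrier of 63.9 kcal/mol in electronic energy above the separated molecules at M06-2X/def2-TZVP//B3LYP-D3(BJ)/def2-SVP in the gas phase. Set against the level of the geometry, going from B3LYP-D3(BJ)/def2-SVP to M06-2X/def2-TZVP//B3LYP-D3(BJ)/def2-SVP, in electronic energy in the gas phase, raises the barrier, counted from the separated molecules, by 6.0 kcal/mol.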